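Student: How high is the barrier for splitting this ester into a ketene and a vinyl ether, and how does the number depend on the level at which it is evaluated?

Tutor: Let us begin with the drawing of the reactant, `C=[CH:1][C@H:4](C)[C:7](=O)[O:6]C`. C4 is the stereocentre. It carries a methyl group, the vinyl group through C1, and the ester carbon C7. C7 in turn bears the carbonyl oxygen and the methoxy oxygen O6. C1 is the inner carbon of the vinyl group, with a terminal methylene end beside it.

Now look at the products, `C[CH:4]=[C:7]=O` and `C=[CH:1][O:6]C`. In the vinyl ether, C1 is attached to O6, so C1-O6 forms. The vinyl group has left C4, so C4-C1 breaks. The methoxy oxygen has left the carbonyl carbon, so C7-O6 breaks. What remains of the ester is a ketene, in which C4-C7 rises to a double bond. In effect the vinyl group and the methoxy group meet each other while their two carriers, C4 and C7, stay joined. At the saddle point the reacting atoms C1, C4, C7 and O6 form a ring of four atoms.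

That leaves open what you asked about. How high is the climb to such a saddle point? What does the reaction energy come to? And what does each other level make of the same structures?

A convention comes before any number: energies are given in electronic energy at B3LYP-D3(BJ)/def2-SVP in the gas phase, unless something else is named, and a barrier is counted from the minimum at the reactant end of the path. The saddle point and the minima on both sides were optimised there, and every other level is a single point on those structures.

For the geometry's own level the calculation finds a 93.5 kcal/mol barrier in electronic energy above the minimum at the reactant end of the path at B3LYP-D3(BJ)/def2-SVP in the gas phase. Across the step it yields a reaction energy of 41.5 kcal/mol in electronic energy between the minima at the two ends of the path at B3LYP-D3(BJ)/def2-SVP in the gas phase.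

Take next the level without the dispersion term. Here the step has a 94.3 kcal/mol barrier in electronic energy above the minimum at the reactant end of the path at B3LYP/def2-SVP//B3LYP-D3(BJ)/def2-SVP in the gas phase. As for the shift, set against B3LYP-D3(BJ)/def2-SVP, B3LYP/def2-SVP//B3LYP-D3(BJ)/def2-SVP moves the barrier, counted from the minimum at the reactant end of the path, by 0.8 kcal/mol, which counts as about the same, both in electronic energy in the gas phase. The two ends of the path are separated by a reaction energy of 39.8 kcal/mol in electronic energy between the minima at the two ends of the path at B3LYP/def2-SVP//B3LYP-D3(BJ)/def2-SVP in the gas phase.

Then come the two levels with the other basis set. One of them assigns the step a 97.9 kcal/mol barrier in electronic energy above the minimum at the reactant end of the path at M06-2X/def2-TZVP//B3LYP-D3(BJ)/def2-SVP in the gas phase. Here, set against B3LYP-D3(BJ)/def2-SVP, M06-2X/def2-TZVP//B3LYP-D3(BJ)/def2-SVP raises the barrier, counted from the minimum at the reactant end of the path, by 4.4 kcal/mol, both in electronic energy in the gas phase. Alongside it stands a reaction energy of 41.7 kcal/mol in electronic energy between the minima at the two ends of the path at M06-2X/def2-TZVP//B3LYP-D3(BJ)/def2-SVP in the gas phase.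

The remaining level returns a 97.8 kcal/mol barrier in electronic energy above the minimum at the reactant end of the path at ωB97M-V/def2-TZVP//B3LYP-D3(BJ)/def2-SVP in the gas phase. With it comes a reaction energy of 42.8 kcal/mol in electronic energy between the minima at the two ends of the path at ωB97M-V/def2-TZVP//B3LYP-D3(BJ)/def2-SVP in the gas phase. Set against B3LYP-D3(BJ)/def2-SVP, ωB97M-V/def2-TZVP//B3LYP-D3(BJ)/def2-SVP raises the barrier, counted from the minimum at the reactant end of the path, by 4.3 kcal/mol, both in electronic energy in the gas phase.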